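`ClC=[C:7]=[O:9].CC[C:6](C)=[C:5]=O`

Two new bonds have to be made: C6-C7 and C5-O9. Nothing has to break outright, but C6-C5 drops to a single bond and C7-O9 drops to a single bond. What do the drawn structures actually say? `ClC=[C:7]=[O:9]` is a ketene whose terminal carbon carries one chlorine and one hydrogen; C7 is its central carbon and O9 its oxygen. `CC[C:6](C)=[C:5]=O` is a ketene as well: C5 is its central carbon, and C6 is the carbon that bears a methyl group and an ethyl group. Read that way, the substituted end of the second ketene meets the central carbon of the first, and the oxygen of the first meets the central carbon of the second. The product `CC[C@:6]1(C)/[C:7](=C/Cl)[O:9][C:5]1=O` holds a four-membered ring. Going round it, the atoms are C6, C7, O9 and C5. C6 keeps its methyl and ethyl groups, C5 keeps its oxygen as a carbonyl group outside the ring, and C7 ends up doubly bonded to the carbon that carries the chlorine.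

The step drawn here, read from left to right, is a [2+2] cycloaddition of two ketenes to a 4-alkylidene beta-lactone (the diketene type).

The drawn structures name C6-C7 and C5-O9 as the new bonds; the energies and the path have to come from the calculation. What has to be known? How high is the barrier, where on the path does the transition state lie, and do C6-C7 and C5-O9 form together or one after the other? Terms have to be fixed for any of these answers: energies are given in electronic energy at B3LYP-D3(BJ)/def2-SVP in the gas phase, unless something else is named, and a barrier is counted from the complex of the two partners. By bond order is meant the Wiberg bond order in the IAO basis, by charge the IAO charge.

Start with position: where on the path does the transition state lie? The transition state comes at 49% of the stretch of the path in which the bonds change. Judged by how far the bond changes have come, the transition state is central. The molecule at that place needs its own inspection: how far apart do C6 and C7 stand, how far C5 and O9, and what bond order does each pair have? 49% into the stretch of the path in which the bonds change, the electronic energy at B3LYP-D3(BJ)/def2-SVP in the gas phase stands at 13.3 kcal/mol above the complex of the two partners; C6-C7 is 1.65 Å long (bond order 0.71), C5-O9 is 2.44 Å long (0.12).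

How high is this point, counted as a barrier? In the calculation, the climb comes out as a barrier of 13.3 kcal/mol in electronic energy above the complex of the two partners at B3LYP-D3(BJ)/def2-SVP in the gas phase. Beside it stands a barrier of 12.3 kcal/mol in electronic energy above the complex of the two partners at ωB97M-V/def2-TZVP//B3LYP-D3(BJ)/def2-SVP in the gas phase.

Now the sequence: do the two new bonds change together, or one after the other? Along the path C6-C7 changes before C5-O9. And how far apart along the path do the two changes lie? C6-C7 reaches half of its change at 34% of the stretch of the path in which the bonds change, and C5-O9 reaches half of its change at 74% of that stretch.

What does the molecule look like toward the far side of the stretch? A sceptic wants the lengths and bond orders of both new bonds there. 98% into the stretch of the path in which the bonds change, the electronic energy at B3LYP-D3(BJ)/def2-SVP in the gas phase stands at 16.9 kcal/mol below the complex of the two partners; C6-C7 is 1.51 Å long (bond order 0.94), C5-O9 is 1.45 Å long (0.89). The point at 98% of that stretch is not the path's end: its energy stands 15.8 kcal/mol above the minimum at the product end of the path. The calculation gives a reaction energy in electronic energy between the minima at the two ends of the path at B3LYP-D3(BJ)/def2-SVP in the gas phase that comes to -32.7 kcal/mol.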